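`Clc1ccccc1[C:7]#[N+:8][O-:3].CO[C:9]#[CH:2]`

C7-C2 and O3-C9 are the two bonds to be made in `Clc1ccccc1[C:7]#[N+:8][O-:3].CO[C:9]#[CH:2]>>CO[c:9]1[o:3][n:8][c:7](-c2ccccc2Cl)[cH:2]1`. No bond is drawn as broken. C7-N8 and C2-C9 are triple bonds in the reactants and ring bonds in the product. The atoms C7, N8, O3, C9 and C2 make up the five-membered ring of the product, with the chlorophenyl group on C7, the methoxy group on C9 and a hydrogen on C2.

The step drawn here, read from left to right, is a 1,3-dipolar cycloaddition of a nitrile oxide to an alkyne.

Which structures do the energies belong to? The saddle point and the minima on both sides were optimised at B3LYP-D3(BJ)/def2-SVP, and at that saddle point the reacting atoms form a ring of five atoms. Every other level taken up here is a single point on those structures. How high is the barrier, what is the reaction energy, and how far do these numbers differ from level to level?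

The level of the optimisation comes first. Unless the sentence names something else, read every energy as electronic energy at B3LYP-D3(BJ)/def2-SVP in the gas phase and every barrier as measured from the separated molecules. For the step as drawn, the calculation gives a barrier of 8.7 kcal/mol at B3LYP-D3(BJ)/def2-SVP in the gas phase, in electronic energy, above the separated molecules. From the reactants to the product, it arrives at a reaction energy of -89.4 kcal/mol at B3LYP-D3(BJ)/def2-SVP in the gas phase, in electronic energy, between the separate, relaxed molecules of the two sides.

What does PBE0-D3(BJ)/def2-TZVP make of those structures? The single points yield a barrier of 11.3 kcal/mol at PBE0-D3(BJ)/def2-TZVP//B3LYP-D3(BJ)/def2-SVP in the gas phase, in electronic energy, above the separated molecules. The step as a whole comes out with a reaction energy of -93.2 kcal/mol at PBE0-D3(BJ)/def2-TZVP//B3LYP-D3(BJ)/def2-SVP in the gas phase, in electronic energy, between the separate, relaxed molecules of the two sides. How large is the shift in the barrier? Going from B3LYP-D3(BJ)/def2-SVP to PBE0-D3(BJ)/def2-TZVP//B3LYP-D3(BJ)/def2-SVP, in electronic energy in the gas phase, raises the barrier, counted from the separated molecules, by 2.6 kcal/mol.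

And ωB97M-V/def2-TZVP, on those structures again? Its single points return a barrier of 13.7 kcal/mol at ωB97M-V/def2-TZVP//B3LYP-D3(BJ)/def2-SVP in the gas phase, in electronic energy, above the separated molecules. For the whole step, the result is a reaction energy of -94.2 kcal/mol at ωB97M-V/def2-TZVP//B3LYP-D3(BJ)/def2-SVP in the gas phase, in electronic energy, between the separate, relaxed molecules of the two sides. One question remains: what is the shift in this barrier against the level of the optimisation? Going from B3LYP-D3(BJ)/def2-SVP to ωB97M-V/def2-TZVP//B3LYP-D3(BJ)/def2-SVP, in electronic energy in the gas phase, raises the barrier, counted from the separated molecules, by 5.0 kcal/mol.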